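Question: how high is the barrier of the cycloaddition `C[C:3]([CH:2]=[CH2:1])=[CH2:7].O=[N+]([O-])[CH:6]=[CH2:5]>>C[C:3]1=[CH:2][CH2:1][CH2:5][C@@H:6]([N+](=O)[O-])[CH2:7]1`, and how does the number depend on the level at which it is evaluated?

Answer: the bonds change within a ring of six reacting atoms at the saddle point, made up of C1, C2, C3 and C7 of `[CH2:1]=[CH:2][C:3](=[CH2:7])C` and C5 and C6 of `[CH2:5]=[CH:6][N+](=O)[O-]`. The shape of this transition state is endo. Two bonds form: C1-C5 is a new bond, and C7-C6 is a new bond. Inside the four-carbon unit, C1-C2 drops to a single bond, C3-C7 drops to a single bond, and C2-C3 rises to a double bond. In the nitro partner, C5-C6 drops to a single bond. The methyl group stands on C3 and the nitro group on C6, and C6 is joined to C7, the methylene end next to C3. The product `CC1=CCC[C@@H]([N+](=O)[O-])C1` is a six-membered carbocycle with one double bond.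

The saddle point and the minima on both sides were optimised at B3LYP-D3(BJ)/def2-SVP in the gas phase; every other level is a single point on those geometries. What is the barrier at the geometry's own level? What does each other level give for barrier and reaction energy, and which way does each shift go?

As a convention, energies are given in electronic energy at B3LYP-D3(BJ)/def2-SVP in the gas phase, unless something else is named, and a barrier is counted from the separated molecules. The optimised structures yield a 7.2 kcal/mol barrier in electronic energy above the separated molecules at B3LYP-D3(BJ)/def2-SVP in the gas phase. Alongside it stands a reaction energy of -51.9 kcal/mol in electronic energy between the separate, relaxed molecules of the two sides at B3LYP-D3(BJ)/def2-SVP in the gas phase.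

The next question concerns the same level with its dispersion term removed. There the calculation finds a 16.6 kcal/mol barrier in electronic energy above the separated molecules at B3LYP/def2-SVP//B3LYP-D3(BJ)/def2-SVP in the gas phase, with a reaction energy of -44.7 kcal/mol in electronic energy between the separate, relaxed molecules of the two sides at B3LYP/def2-SVP//B3LYP-D3(BJ)/def2-SVP in the gas phase. For the term itself, at B3LYP-D3(BJ)/def2-SVP, in electronic energy, the D3(BJ) dispersion term lowers the barrier, counted from the separated molecules, by 9.4 kcal/mol.

Next come the two levels of the second family, one basis set and then the other. On the same geometries the step has a 5.5 kcal/mol barrier in electronic energy above the separated molecules at PBE0-D3(BJ)/def2-SVP//B3LYP-D3(BJ)/def2-SVP in the gas phase. Against the geometry's own level, in electronic energy in the gas phase, the change from B3LYP-D3(BJ)/def2-SVP to PBE0-D3(BJ)/def2-SVP//B3LYP-D3(BJ)/def2-SVP lowers the barrier, counted from the separated molecules, by 1.7 kcal/mol. The reaction itself comes with a reaction energy of -62.2 kcal/mol in electronic energy between the separate, relaxed molecules of the two sides at PBE0-D3(BJ)/def2-SVP//B3LYP-D3(BJ)/def2-SVP in the gas phase. With the other basis set the result is a 9.2 kcal/mol barrier in electronic energy above the separated molecules at PBE0-D3(BJ)/def2-TZVP//B3LYP-D3(BJ)/def2-SVP in the gas phase, beside a reaction energy of -54.8 kcal/mol in electronic energy between the separate, relaxed molecules of the two sides at PBE0-D3(BJ)/def2-TZVP//B3LYP-D3(BJ)/def2-SVP in the gas phase. Here, in electronic energy in the gas phase, the change from B3LYP-D3(BJ)/def2-SVP to PBE0-D3(BJ)/def2-TZVP//B3LYP-D3(BJ)/def2-SVP raises the barrier, counted from the separated molecules, by 2.1 kcal/mol.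

The third family is taken in the same order. On those geometries the step shows an 11.6 kcal/mol barrier in electronic energy above the separated molecules at ωB97X-D/def2-SVP//B3LYP-D3(BJ)/def2-SVP in the gas phase, and in electronic energy in the gas phase, the change from B3LYP-D3(BJ)/def2-SVP to ωB97X-D/def2-SVP//B3LYP-D3(BJ)/def2-SVP raises the barrier, counted from the separated molecules, by 4.4 kcal/mol. The two sides are separated by a reaction energy of -59.3 kcal/mol in electronic energy between the separate, relaxed molecules of the two sides at ωB97X-D/def2-SVP//B3LYP-D3(BJ)/def2-SVP in the gas phase. The remaining level assigns the step a 16.1 kcal/mol barrier in electronic energy above the separated molecules at ωB97X-D/def2-TZVP//B3LYP-D3(BJ)/def2-SVP in the gas phase, along with a reaction energy of -50.9 kcal/mol in electronic energy between the separate, relaxed molecules of the two sides at ωB97X-D/def2-TZVP//B3LYP-D3(BJ)/def2-SVP in the gas phase. In electronic energy in the gas phase, the change from B3LYP-D3(BJ)/def2-SVP to ωB97X-D/def2-TZVP//B3LYP-D3(BJ)/def2-SVP raises the barrier, counted from the separated molecules, by 8.9 kcal/mol.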